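In `CC(=O)O[CH2:8][CH2:3][Se@:4](C)=[O:7]>>CC(=O)O[CH:8]=[CH2:3].C[Se:4][OH:7]`, H8-O7 forms. H8-C8 breaks. C3-Se4 breaks too.

As drawn, from left to right, this step is a selenoxide syn elimination.

What is the molecule on the left? It is `CC(=O)O[CH2:8][CH2:3][Se@:4](C)=[O:7]`, a selenoxide with a two-carbon chain on selenium. Se4 carries a methyl group, O7 and C3. C3 is a methylene carbon bonded to Se4 and C8. C8 is a methylene carbon too, and it carries H8, a second hydrogen and the oxygen of an acetate ester group.

What stands on the right? There are two molecules. One is `[CH2:3]=[CH:8]OC(C)=O`, vinyl acetate, with the ester oxygen on C8. The other is `C[Se:4][OH:7]`, methaneselenenic acid, in which Se4 bears a methyl group and O7, and O7 bears the former H8.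

What becomes of the two bonds between the atoms that remain neighbours? C8-C3 rises to a double bond, and Se4-O7 drops to a single bond.

A reaction energy is the difference between the separate, relaxed molecules of the two sides; the comparison is of electronic energies in the gas phase; the geometries come from B3LYP-D3(BJ)/def2-SVP and stay the same at both levels.

This step's reaction energy reads -4.4 kcal/mol at B3LYP/def2-SVP and 3.1 kcal/mol at B3LYP-D3(BJ)/def2-SVP, a shift of +7.5 kcal/mol; the two levels give the reaction energy opposite signs.

Over 99 counted steps of this class, the same change of level shifts the reaction energy by +8.2 kcal/mol in the median, by +6.4 kcal/mol to +11.7 kcal/mol in eight of ten; among those counted, this step lies inside that span.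

For a further step in this class, add 8.2 kcal/mol to its reaction energy at B3LYP/def2-SVP to estimate the one at B3LYP-D3(BJ)/def2-SVP; the margin is 3.5 kcal/mol, that span's farthest reach from its median; that margin is on the change of level alone.

This step by the rule: -4.4 kcal/mol plus 8.2 kcal/mol comes to 3.8 kcal/mol; the value computed at B3LYP-D3(BJ)/def2-SVP is 3.1 kcal/mol, 0.7 kcal/mol away, inside the margin.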